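`C=C/[CH:4]=[N+:9](/C)[CH2-:6].C/[CH:1]=[CH:8]/OC(F)(F)F`

The ring in which the bonds change has five atoms, C4, N9, C6, C8 and C1, and the drawn reaction is all there is to start from: `C=C/[CH:4]=[N+:9](/C)[CH2-:6].C/[CH:1]=[CH:8]/OC(F)(F)F>>C=C[C@@H:4]1[N:9](C)[CH2:6][C@H:8](OC(F)(F)F)[C@H:1]1C`. As drawn, from left to right, this step is a 1,3-dipolar cycloaddition of an azomethine ylide to an alkene. Partner A is `C=C/[CH:4]=[N+:9](\[CH2-:6])C`, which bears C4, C6 and N9, and partner B is `C/[CH:1]=[CH:8]/OC(F)(F)F`, which bears C1 and C8.

What has to happen, going by the drawing alone? Two bonds form, C4-C1 and C6-C8. C4-N9 drops to a single bond, and C1-C8 drops to a single bond. What sits on these atoms? C4 carries a vinyl group, N9 carries a methyl group and the formal positive charge, and C6 is a methylene end with the formal negative charge. On partner B, C1 carries a methyl group and C8 an oxygen bearing the trifluoromethyl group.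

The drawing leaves the real questions open. Does the path stop at an intermediate, or does one saddle point lie between the two ends? How far apart are the carbons that must join there? Does charge pass between the partners, and in which direction? How high is the climb?

The path runs in one stage, and the saddle point has a single imaginary frequency of 347i cm-1. Its shape is endo, with the methyl group on C1 as the reference group. The optimised structure shows C4-C1 at 2.49 Å and C6-C8 at 2.30 Å at the transition state. For scale, the finished ring has C4-C1 measuring 1.55 Å at the product end of the path and C6-C8 measuring 1.53 Å.

A distance is one measure, and a careful reader wants a second. The charges are IAO charges and the bond orders are of Wiberg's kind, in the IAO basis, at B3LYP-D3(BJ)/def2-SVP. How far has each new bond come by this measure? The saddle point has a C4-C1 bond order of 0.25 at the transition state and a C6-C8 bond order of 0.31. C4-C1 stands at 24% of its change in bond order, and C6-C8 stands at 30% of its change in bond order. The calculation puts the pair at a synchronicity of 0.90 at the transition state. What of the bonds already present? They stand at a C4-N9 bond order of 1.26 at the transition state, a C1-C8 bond order of 1.58 and an N9-C6 bond order of 1.32.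

Where between the two ends does this structure lie? The two forming bonds have made 27% of their change in bond order on average, and this is an early transition state.

Which way has charge gone by then? Partner A has given up 0.15 e of charge at the transition state, and partner B has taken up 0.15 e of charge at the transition state. Atom by atom, the calculation places -0.35 e on C6 at the reactant end of the path and -0.26 e on C6 at the transition state.

Only now comes the energy. Energies are given in enthalpy at ωB97M-V/def2-TZVP//B3LYP-D3(BJ)/def2-SVP in the gas phase and a barrier is counted from the complex of the two partners, unless something else is named. How high is the saddle point? The climb comes out as a barrier of 7.7 kcal/mol above the complex of the two partners, in enthalpy at ωB97M-V/def2-TZVP//B3LYP-D3(BJ)/def2-SVP in the gas phase. And where does the step end? The path closes with a -62.7 kcal/mol reaction energy between the minima at the two ends of the path, in enthalpy at ωB97M-V/def2-TZVP//B3LYP-D3(BJ)/def2-SVP in the gas phase.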